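How high is the barrier to turning the amide bond of this compound? The drawing sets out the case: `C1[CH2:2][N:7]([C@H:5](C)C1)[C:1]([c:3]1c2ccc(nc2n(C)[n:6]1)OCc1ccccn1)=[O:4]`. A pyrazole fused to a pyridine forms the bicycle, with a methyl group on the pyrazole nitrogen bonded to N6 and a pyridylmethoxy group on the pyridine ring. Both of these groups stand well away from the carbonyl carbon C1, which bonds to O4, to the pyrazole carbon C3 and to the pyrrolidine nitrogen N7. Start and end are drawn alike, for no bond forms or breaks, and the moving part is C1-N7 alone. Within the ring, N7 bonds to the methylene carbon C2 and to the stereocentre C5, which bears a methyl group. The motion is a turn around the carbon-nitrogen bond of a tertiary amide. The case is treated here by a single method, first as a forecast from the drawing and then as a calculation. The geometries and energies were produced by a neural network potential named OrbMol v2.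

The forecaster reasoned that turning about C1-N7 broke the donation of the N7 lone pair into the carbonyl, and that a pyrrolidine amide held this donation well, its ring keeping the nitrogen nearly flat. Three features were taken to cut the cost against a simple alkyl amide: the heteroaryl group competed through its own conjugation, the methyl at C5 added crowding in the starting form that the twist relieved, and the isolated molecule had no surroundings to stabilise its polar form. The forecaster then took the easier of the two senses of rotation. At the transition state, N7 was expected to pyramidalise, its lone pair to leave the carbonyl, and C1-N7 to stretch toward a single bond. For the energy balance, the forecaster noted that the start placed the branched C5 beside the heteroaryl group, while the end placed it beside the smaller O4 and left C2 facing the ring, and so the end should be slightly favoured. A weak contact between a hydrogen on C5 and the lone pair on N6 was thought to offset part of this in the start, keeping the gain small.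

Counting starts at the starting form, in gas-phase electronic energy, where nothing else is named. The calculation gave a 15.1 kcal/mol barrier in electronic energy. A single starting conformer stands behind the barrier. The guess for the barrier in electronic energy, 14.5 kcal/mol, ended up 0.6 kcal/mol too low. Adding thermal terms gives a free energy barrier of 14.7 kcal/mol at 298 K (low modes after Grimme). The same profile also holds a barrier of 16.2 kcal/mol in electronic energy for the way back. The potential was built to copy ωB97M-V in def2-TZVPD.

The geometry along the path comes next, beginning with the axis itself. In the form it leaves C1-N7 is 1.35 Å, at the saddle point 1.43 Å, in the form it reaches 1.35 Å. The guess for the axis at the saddle point, 1.45 Å, turned out 0.02 Å too long. The total of the bond angles around N7 is 360° in the form it leaves, about 330° in the transition state and 358° in the form it reaches. C1-O4 is 1.23 Å in the form it leaves, 1.21 Å at the saddle and 1.23 Å in the form it reaches. In the form it leaves C1-C3 is 1.49 Å, at the transition state 1.47 Å, in the form it reaches 1.49 Å. The tilt about C1-C3, counted from flat, goes from about 20° in the form it leaves to about 0° in the transition state and to about 15° in the form it reaches.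

The torsions follow the two ring neighbours of N7 in turn. The torsion angle O4-C1-N7-C2 runs from about -10° through 59° in the transition state to about 160°. At the transition state the torsion angle O4-C1-N7-C5 comes to -59°; it is about 170° in the form it leaves and about 0° in the form it reaches. At the saddle point C2 and C5 straddle the carbonyl plane and lean toward O4. In the form it leaves C2 stands on the side of O4, and in the form it reaches C5 does.

The energy balance between the two end forms closes the account. The end lies 1.1 kcal/mol below the start in electronic energy. On end minus start in electronic energy the forecaster said -0.6 kcal/mol, which is 0.5 kcal/mol too high. In free energy at 298 K, the end minus the start is -0.9 kcal/mol. Only one of the two ways over the top was computed.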